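Bonds first, reading from `CC[c:9]1o[cH:3][cH:2][cH:7]1.FC[CH:8]=[O:4]>>CC[C@@:9]12O[C@@H:3]([CH:2]=[CH:7]1)[C@@H:8](CF)[O:4]2`: C3-C8 and C9-O4 are the two that form. C8-O4 drops to a single bond, C3-C2 and C7-C9 drop to single bonds, and C2-C7 rises to a double bond. In the five-membered ring, C3 carries a hydrogen and C9 carries the ethyl group. Both are bonded to the ring oxygen, so that oxygen ends up as a bridge between them. On the other partner, C8 bears the fluoromethyl group and O4 is the carbonyl oxygen. As drawn, from left to right, this step is a hetero-Diels-Alder reaction of a diene with a heterodienophile. At the transition state the reacting atoms C3, C2, C7, C9, O4 and C8 form a ring of six atoms, and the arrangement is endo.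

How high is the barrier at this saddle point? And what does that number depend on: which kind of energy, which level, which medium? Start from the plainest convention. The setting, unless another is named: electronic energy, ωB97M-V/def2-TZVP//B3LYP-D3(BJ)/def2-SVP, the gas phase, with a barrier measured from the separated molecules. On that footing the saddle point sits at a barrier of 17.7 kcal/mol in electronic energy above the separated molecules at ωB97M-V/def2-TZVP//B3LYP-D3(BJ)/def2-SVP in the gas phase.

Now go through the kinds of energy, one term at a time. Zero-point energy is the vibrational energy that a molecule keeps even in its lowest vibrational state. With that term included, the saddle point stands at a barrier of 19.9 kcal/mol in electronic energy with zero-point energy above the separated molecules at ωB97M-V/def2-TZVP//B3LYP-D3(BJ)/def2-SVP in the gas phase. Enthalpy places it at a barrier of 18.9 kcal/mol in enthalpy above the separated molecules at ωB97M-V/def2-TZVP//B3LYP-D3(BJ)/def2-SVP in the gas phase. Free energy comes next, and the calculation reports a barrier of 33.4 kcal/mol in free energy (harmonic, 1 atm) above the separated molecules at ωB97M-V/def2-TZVP//B3LYP-D3(BJ)/def2-SVP in the gas phase. Changing the treatment of the low modes gives a barrier of 33.6 kcal/mol in free energy (low modes after Grimme, 1 atm) above the separated molecules at ωB97M-V/def2-TZVP//B3LYP-D3(BJ)/def2-SVP in the gas phase. Then the standard state, for each of those two treatments. The harmonic route ends at a barrier of 31.5 kcal/mol in free energy (harmonic, 1 M) above the separated molecules at ωB97M-V/def2-TZVP//B3LYP-D3(BJ)/def2-SVP in the gas phase. The low-mode route ends at a barrier of 31.7 kcal/mol in free energy (low modes after Grimme, 1 M) above the separated molecules at ωB97M-V/def2-TZVP//B3LYP-D3(BJ)/def2-SVP in the gas phase. Two of these again, written as shifts at the level of the geometry. For the zero-point term, the barrier, counted from the separated molecules, rises by 2.2 kcal/mol when electronic energy with zero-point energy takes the place of electronic energy at B3LYP-D3(BJ)/def2-SVP in the gas phase. For the low-mode route on the molar standard state, the barrier, counted from the separated molecules, rises by 14.0 kcal/mol when free energy (low modes after Grimme, 1 M) takes the place of electronic energy at B3LYP-D3(BJ)/def2-SVP in the gas phase.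

Next, keep the kind of energy and the geometries fixed and change only the level. With the saddle point and the minima on both sides kept as optimised at B3LYP-D3(BJ)/def2-SVP, the barrier in electronic energy above the separated molecules in the gas phase comes to 15.7 kcal/mol at B3LYP-D3(BJ)/def2-SVP, 15.1 kcal/mol at PBE0-D3(BJ)/def2-TZVP, 18.8 kcal/mol at ωB97X-D/6-311+G(d,p) and 17.7 kcal/mol at ωB97M-V/def2-TZVP. Now the shifts against the geometry's own level, taken in turn. For the first, with B3LYP-D3(BJ)/def2-SVP as the reference, PBE0-D3(BJ)/def2-TZVP//B3LYP-D3(BJ)/def2-SVP moves the barrier, counted from the separated molecules, by no more than 0.6 kcal/mol, in electronic energy in the gas phase: the two values count as about the same. For the other, with B3LYP-D3(BJ)/def2-SVP as the reference, ωB97X-D/6-311+G(d,p)//B3LYP-D3(BJ)/def2-SVP gives a barrier, counted from the separated molecules, that is 3.1 kcal/mol higher, in electronic energy in the gas phase.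

Solvent goes last, one continuum treatment at a time. To begin, going from the gas phase to a conductor-like polarizable continuum model of acetonitrile at B3LYP-D3(BJ)/def2-SVP, in electronic energy, moves the barrier, counted from the separated molecules, by 0.6 kcal/mol: the two values count as about the same. With the other model of that solvent, going from the gas phase to the SMD (solvation model based on density) continuum model of acetonitrile at B3LYP-D3(BJ)/def2-SVP, in electronic energy, moves the barrier, counted from the separated molecules, by 0.6 kcal/mol: the two values count as about the same. Turning to the second solvent, going from the gas phase to a conductor-like polarizable continuum model of toluene at B3LYP-D3(BJ)/def2-SVP, in electronic energy, moves the barrier, counted from the separated molecules, by 0.3 kcal/mol: the two values count as about the same. Last of these, going from the gas phase to the SMD (solvation model based on density) continuum model of toluene at B3LYP-D3(BJ)/def2-SVP, in electronic energy, moves the barrier, counted from the separated molecules, by 0.4 kcal/mol: the two values count as about the same.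

Where does the step lead? The path ends with a reaction energy of 7.5 kcal/mol in electronic energy between the minima at the two ends of the path at B3LYP-D3(BJ)/def2-SVP in the gas phase. It also has a reaction energy of 1.6 kcal/mol in electronic energy between the minima at the two ends of the path at ωB97M-V/def2-TZVP//B3LYP-D3(BJ)/def2-SVP in the gas phase.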